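`C[C:2]1(C)[S:5][CH:7]=[CH:9][CH:3]=[C:6]1c1ccccc1`

Two methyl groups sit on C2 and a phenyl group on C6 in the reaction `C[C:2]1(C)[S:5][CH:7]=[CH:9][CH:3]=[C:6]1c1ccccc1>>C[C:2](C)=[C:6](c1ccccc1)/[CH:3]=[CH:9]\[CH:7]=[S:5]`. The step drawn here, read from left to right, is a six-electron ring opening of a 2H-thiopyran, in which the bond from sulfur to the saturated ring carbon breaks, to an open-chain thiocarbonyl compound with a cis middle double bond. The reactant has a six-membered ring of C2, S5, C7, C9, C3 and C6, with sulfur as its one heteroatom. C2 is the saturated ring carbon, joined by single bonds to S5, to C6 and to its two methyl groups. S5 bears no substituent and is joined to C2 and C7 by single bonds. The ring holds two carbon-carbon double bonds, C9-C7 and C6-C3, linked through the single bond C3-C9, and C7, C9 and C3 each bear one hydrogen. S5-C2 breaks, and the ring opens to a chain. S5-C7 rises to a double bond, and S5 is now the terminal atom of the chain, bonded to C7 alone. C2-C6 rises to a double bond, and C2 now ends the chain with its two methyl groups. C3-C9 rises to a double bond, the cis middle double bond of the product. C6-C3 drops to a single bond, and C9-C7 drops to a single bond. Measured from the reactant at its lowest located minimum, the two barriers share one level, B3LYP-D3(BJ)/def2-SVP, which also gave geometries and harmonic frequencies; the gas counts as ideal, 1 atm, 298.15 K; in this class one molecule passes through the saddle point. Three terms lead from the electronic barrier to the free energy of activation: zero-point energy, thermal enthalpy, and minus the temperature times the entropy, each as a change. -1.5 kcal/mol: that is the correction of this step, whose barrier is 22.6 kcal/mol in electronic energy and 21.1 kcal/mol in free energy. By itself the entropy term is -0.2 kcal/mol: on one molecule's way to the saddle point, translation and nearly all rotation stay as they were. 53 of this class's steps give a median correction of -1.6 kcal/mol; their middle four fifths span -2.2 kcal/mol to -1.4 kcal/mol; the step told here lies inside that range. To estimate a further step of this class, take 1.6 kcal/mol off its electronic barrier and expect to be within 0.6 kcal/mol, as for at least four in five counted steps. Checked on this step itself: 21.0 kcal/mol from the rule, 21.1 kcal/mol from the calculation, a distance of 0.1 kcal/mol, inside the margin. This step's electronic barrier is better taken from ωB97M-V/def2-TZVP, which on the same geometries gives 30.7 kcal/mol.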